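In `C/[N:4]=[C:6](\O)[N:3](N)[C:5](C)=O>>C[N:4]([C:5](C)=O)/[C:6](O)=[N:3]/N`, C5-N4 forms and N3-C5 breaks. A carbon-nitrogen bond forms, a carbon-nitrogen bond breaks, a carbon-nitrogen single bond becomes a double bond and a carbon-nitrogen double bond becomes a single bond: this step and the other members of its class, steps that start from one molecule, taken from two public data sets and computed anew, share this pattern of bonds. Membership goes by the changing bonds and by which of them share an atom, not by what else the molecule bears; the largest member has 9 non-hydrogen atoms.

The reactant is an open chain centred on C6, which carries a hydroxyl group, a double bond to N4 and a single bond to N3. N4 bears a methyl group in addition to that double bond. N3 has three single bonds: to C6, to an amino group and to C5. C5 is the carbonyl carbon of an acetyl group, with a methyl group and a doubly bonded oxygen beside its bond to N3. The two nitrogens N3 and N4 are joined through C6, and the acetyl group passes from N3 to N4 across that link. At the saddle point the reacting atoms N3, C5, N4 and C6 form a ring of four atoms. N3-C6 rises to a double bond and C6-N4 drops to a single bond, which gives a product whose N4 carries the acetyl group beside its methyl group and whose N3 carries the amino group and the double bond to C6.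

Counted from the minimum at the reactant end of the path: electronic energies, gas phase, geometries from B3LYP-D3(BJ)/def2-SVP throughout. At M06-2X/def2-TZVP this step's barrier is 37.0 kcal/mol, at ωB97M-V/def2-TZVP 35.3 kcal/mol: a move by -1.7 kcal/mol. Among the 83 steps of its class computed alike the median move is -1.7 kcal/mol; between -2.7 kcal/mol and -1.2 kcal/mol lie eight of ten: this step lies inside that span. What carries over to a next step computed alike is the barrier at M06-2X/def2-TZVP plus the class's median, with an allowance of 1.0 kcal/mol, as an estimate of the barrier at ωB97M-V/def2-TZVP: of the steps counted, eight of ten or more bear that out. This step itself: 37.0 kcal/mol at M06-2X/def2-TZVP against 35.3 kcal/mol at ωB97M-V/def2-TZVP, 1.7 kcal/mol apart; with the median added 35.3 kcal/mol, 0.0 kcal/mol apart: within the allowance. This step belongs to the 83 steps counted.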